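`C/[CH:3]=[CH:6]/[CH2:7][B-:5](F)(F)[N+:2](C(F)F)=[CH2:8]>>C[C@@H:3]([CH2:8][N:2](C(F)F)[B:5](F)F)[CH:6]=[CH2:7]`

`CC(C)[N+:2](=[CH2:8])[B-:5](F)(F)[CH2:7]/[CH:6]=[CH:3]/C>>CC(C)[N:2]([CH2:8][C@H:3](C)[CH:6]=[CH2:7])[B:5](F)F`

The pair shown is made of two reactions of a single class: each time, from left to right as drawn, a transfer of the allyl group from boron to the imine carbon within the adduct of an allylborane with an imine, over a ring of six, giving an aminoborane.

Same in both reactions: the labels, the atoms that carry them and the bonds that change, so one account does for the two. On the left-hand side, the difluoromethyl member and the isopropyl member are each one molecule. N2 has a positive formal charge and a double bond to the methylene carbon C8. N2 is also bonded to B5, which has a negative formal charge, two fluorines and the allyl chain, attached through C7. That chain has its double bond between C6 and C3, with a methyl group on C3. On the right-hand side stands one neutral aminoborane in each case, with the formal charges gone. C3-C8 forms, which links the imine carbon to the far end of the allyl chain. C7-B5 breaks, which leaves B5 on N2 with its two fluorines. C6-C7 rises to a double bond, giving a terminal vinyl end on C3. C3-C6 drops to a single bond, and N2-C8 drops to a single bond. The one changed group is the difluoromethyl group in one member and the isopropyl group in the other. On both sides it sits on N2, itself an atom with a changing bond, and next to C8 and B5. C3, C6 and C7 lie further off.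

One definition serves both members: right-hand side less left-hand side, taken between the reactant and the product, each at its lowest located minimum; what is compared throughout is the electronic reaction energy at B3LYP-D3(BJ)/def2-SVP; reactants and products keep their gas-phase structures, and the solvent model is applied to these in a single-point calculation; which member has the lower, that is the more negative, reaction energy is said only for differences above 1.0 kcal/mol.

The reaction energies in the gas phase are -32.3 kcal/mol (the difluoromethyl member) and -22.3 kcal/mol (the isopropyl member); the two differ by 10.0 kcal/mol, with the difluoromethyl member the lower.

In a conductor-like polarizable continuum model of acetonitrile the difluoromethyl member shows a reaction energy of -27.0 kcal/mol, the isopropyl member one of -16.5 kcal/mol: the difluoromethyl member is lower in reaction energy by 10.5 kcal/mol.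

Run the isopropyl member's reaction forwards and the difluoromethyl member's backwards, on paper: the energy of that exchange is the isopropyl member's reaction energy less the difluoromethyl member's.

The difluoromethyl member's reaction energy shifts by +5.3 kcal/mol between the gas phase and the conductor-like model of acetonitrile; the isopropyl member's shifts by +5.8 kcal/mol; with its sign, the difference is +10.0 kcal/mol before and +10.5 kcal/mol after the change, 0.5 kcal/mol apart.

For this class the count runs over 182 pairs, which draw on 134 reactions: this change of medium shifts a reaction energy by 5.5 kcal/mol and the difference within a pair by 0.6 kcal/mol, median sizes; in eight pairs out of ten the difference changes by at most 1.2 kcal/mol; of 102 pairs with a lower member in the gas phase, that member is still the lower in the conductor-like model of acetonitrile in 86, the other one in none, and the call is too close in 16; this pair was itself counted for the class.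

For a pair of the class that was not counted, no correction is applied: the difference in the gas phase is taken over in the conductor-like model of acetonitrile, and eight times out of ten that misses by 1.2 kcal/mol or less; the ranking is kept in 86 of 102 ranked pairs; single reaction energies are shifted at least twice as much, 5.5 kcal/mol against 0.6 kcal/mol in the median; whether the continuum model is right in itself, these counts do not say.

The rule, applied to this pair, misses by 0.5 kcal/mol, within the 1.2 kcal/mol allowed; the difluoromethyl member stays the lower member, in the gas phase and in the conductor-like model of acetonitrile.

How often such an estimate holds was counted on some computed cases of the class; for further cases it may hold less often.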